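Notes on this one, as drawn: `[N+]([O-])(=O)c1ccc([C@H]([C:7](C(=O)c2ccc(cc2)OC)=[CH2:6])OC(C)=O)cc1.F[C:4](F)F>>c1c(ccc(OC)c1)C([C:7]([CH2:6][C:4](F)(F)F)[C@@H](c1ccc(cc1)[N+]([O-])=O)OC(C)=O)=O`. C6 is a bare methylene carbon carrying two hydrogens. Its double-bond partner, C7, carries a ketone carbonyl leading to a para-methoxyphenyl ring, and a stereocentre that holds an acetate oxygen and a para-nitrophenyl ring. C4 sits on the other molecule, the trifluoromethyl radical, with three fluorines on it. The drawing shows an addition of a carbon radical to the methylene carbon of an alkene that bears a carbonyl group.

Bookkeeping from the drawing: C6-C4 forms, and C6-C7 drops to a single bond. In the product as drawn, C7 is the radical carbon, next to the ketone carbonyl.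

Open questions for the geometry. How long is the forming bond at the transition state? Does C6-C7 stay near its length in the reactant there, or has it stretched towards its length in the product?

In the reactant the alkene has C6-C7 of length 1.33 Å at the reactant end. The saddle point shows a C6-C4 distance of 2.48 Å at the saddle and a C6-C7 distance of 1.34 Å at the saddle point. The product shows a C6-C4 length of 1.52 Å at the path's product end and a C6-C7 distance of 1.49 Å in the path's last minimum.

Now the energies, with the convention written down: gas-phase electronic energy is meant, counted from the complex of both partners. Behind both energies and geometries stands a neural network potential, OrbMol v2.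

How high is the barrier? The computation gives a 1.5 kcal/mol barrier. And where does the step finish? For the whole step, the computed figure is a reaction energy of -43.2 kcal/mol, from one end of the path to the other. Only one starting arrangement and conformer of the partners was followed. The potential imitates ωB97M-V with def2-TZVPD.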